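`[N-:5]=[N+:8]=[O:7].c1cc([C:2]#[CH:1])ccn1`

Question: which atoms of nitrous oxide and of the alkyne become bonded in this step, and what stands at each of them? C2 of the alkyne bears a pyridine ring, joined through the ring carbon opposite the ring nitrogen, and C1 bears a hydrogen. The ends of nitrous oxide are O7, which carries no further group, and N5, which carries a formal negative charge; N8 stands between them with a formal positive charge. The step as drawn is `[N-:5]=[N+:8]=[O:7].c1cc([C:2]#[CH:1])ccn1>>c1cc(-[c:2]2[o:7][n:8][n:5][cH:1]2)ccn1`. The step drawn here, read from left to right, is a 1,3-dipolar cycloaddition of nitrous oxide to an alkyne. The left side holds two separate molecules, and the right side holds one: a pyridine ring joined to a five-membered ring of two carbons, two nitrogens and one oxygen. Two bonds form: O7-C2 joins the oxygen end to the carbon bearing the pyridine ring, and N5-C1 joins the nitrogen end to the carbon bearing hydrogen. O7-N8, drawn double in nitrous oxide, drops to a single bond in the new ring. C2-C1, drawn triple in the alkyne, stands as a ring bond in the product. The formal charges on N5 and N8 are gone on the product side. Both levels are run on one set of geometries, from B3LYP-D3(BJ)/def2-SVP; the comparison is of electronic energies in the gas phase; each reaction energy is taken between the separate, relaxed molecules of the two sides. The reaction energy of this step is -45.2 kcal/mol at B3LYP-D3(BJ)/def2-SVP, -39.5 kcal/mol at B3LYP-D3(BJ)/def2-TZVP; the shift is +5.7 kcal/mol. For this class (56 counted steps), the shift has a median of +5.8 kcal/mol, eight of ten from +5.3 kcal/mol to +6.7 kcal/mol; this step is among those counted and lies inside that span. With a further step of this class in hand, its reaction energy at B3LYP-D3(BJ)/def2-SVP plus 5.8 kcal/mol stands for the one at B3LYP-D3(BJ)/def2-TZVP, usually to within 0.9 kcal/mol, as far as that span reaches from the median; such a margin covers the move from one level to the other and says nothing of the error left at the second. On this step: -45.2 kcal/mol plus 5.8 kcal/mol gives -39.4 kcal/mol; the calculation at B3LYP-D3(BJ)/def2-TZVP has -39.5 kcal/mol, a gap of 0.1 kcal/mol, inside the margin.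

How often such an estimate holds was counted on some computed cases of the class; for further cases it may hold less often.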